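What has to change in `C/[N:5]=[N:1]/[NH:4][CH2:8]C>>C/[N:5]=[N+:1](/[NH-:4])[CH2:8]C`, and what does the barrier of that change come to?

C8-N1 has to be made and C8-N4 has to be broken. In this step a carbon-nitrogen bond forms and a carbon-nitrogen bond breaks; the steps of its class, steps that start from one molecule, taken from two public data sets and computed anew, all share this pattern of bonds between the same elements. Of a structure only the changing bonds, and which of them have an atom in common, decide on membership; 9 non-hydrogen atoms is the largest member's size.

Let us read the reactant along its chain of three nitrogen atoms, N5, N1 and N4, which has a methyl group at one end and an ethyl group at the other. N5 carries the methyl group and is doubly bonded to N1, the middle atom of the chain. N1 has no substituent of its own in the reactant, and it is singly bonded to N4. N4 holds one hydrogen atom and the ethyl group, which is attached through its methylene carbon C8. All three nitrogen atoms are drawn without charge, and the molecule contains no ring. N4, the atom that holds C8 in the reactant, and N1, the atom that holds it in the product, are direct neighbours.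

In the product, the new C8-N1 bond gives N1 three neighbours, N5, N4 and C8, and a formal positive charge. N4 now has only N1 and its hydrogen atom as neighbours, and it bears a formal negative charge. The two charges stand on adjacent atoms, and the molecule as a whole is neutral.

The two barriers are taken from the minimum at the reactant end of the path; one level serves throughout, B3LYP-D3(BJ)/def2-SVP, for geometries and harmonic frequencies too; free energies are for an ideal gas at 1 atm, 298.15 K; in this class one molecule passes through the saddle point. To reach a free energy of activation the electronic barrier is corrected for zero-point energy, for thermal enthalpy and, through minus the temperature times its change, for entropy. This step's barrier is 76.5 kcal/mol in electronic energy and 73.6 kcal/mol in free energy: a correction of -2.9 kcal/mol. One molecule keeps its translation and nearly all its rotation: the entropy term alone comes to -0.2 kcal/mol. Counted over 49 of the class's steps, the correction has a median of -1.8 kcal/mol; the middle four fifths reach from -3.2 kcal/mol to -1.0 kcal/mol; the step told here lies inside that range. On a further step of the class take 1.8 kcal/mol off the electronic barrier and keep a margin of 1.4 kcal/mol: that held in at least four of five counted steps. For this step the median correction gives 74.7 kcal/mol, the computed barrier 73.6 kcal/mol: a gap of 1.1 kcal/mol, inside the margin.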